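`ClC(Cl)(Cl)[C:8]([O:5][C@H:6](c1ccco1)[CH:4]=[CH2:2])=[NH:3]`

The ring where the bonds change has six atoms, N3, C8, O5, C6, C4 and C2 in that order around, and the step as drawn is `ClC(Cl)(Cl)[C:8]([O:5][C@H:6](c1ccco1)[CH:4]=[CH2:2])=[NH:3]>>ClC(Cl)(Cl)[C:8](=[O:5])[NH:3][CH2:2]/[CH:4]=[CH:6]\c1ccco1`. The step drawn here, read from left to right, is a [3,3]-sigmatropic rearrangement of an allylic imidate to an amide (the Overman type). Reading both sides: N3-C2 forms and O5-C6 breaks. Around the rest of the ring, C8-O5 rises to a double bond, N3-C8 drops to a single bond, C6-C4 rises to a double bond and C4-C2 drops to a single bond. The calculation has these six atoms in a chair at the saddle point.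

Note to self, the open questions: how high is that saddle point above the reactant, and which number gets to be called the barrier? How far apart do the kinds of energy put it? All the rungs below belong to one saddle point.

Convention for everything that comes next: here the level is ωB97M-V/def2-TZVP//B3LYP-D3(BJ)/def2-SVP in the gas phase, energies are told in electronic energy and a barrier is measured from the reactant at its lowest located minimum, save where something else is named. Starting from the bare electronic energy, the step has a barrier that comes to 32.9 kcal/mol in electronic energy above the reactant at its lowest located minimum at ωB97M-V/def2-TZVP//B3LYP-D3(BJ)/def2-SVP in the gas phase. Next on the ladder is zero-point energy, and the step has a barrier that comes to 31.7 kcal/mol in electronic energy with zero-point energy above the reactant at its lowest located minimum at ωB97M-V/def2-TZVP//B3LYP-D3(BJ)/def2-SVP in the gas phase. At B3LYP-D3(BJ)/def2-SVP in the gas phase, electronic energy with zero-point energy in place of electronic energy lowers the barrier, counted from the reactant at its lowest located minimum, by 1.2 kcal/mol. Enthalpy comes next, with a barrier that comes to 31.3 kcal/mol in enthalpy above the reactant at its lowest located minimum at ωB97M-V/def2-TZVP//B3LYP-D3(BJ)/def2-SVP in the gas phase. At B3LYP-D3(BJ)/def2-SVP in the gas phase, enthalpy in place of electronic energy lowers the barrier, counted from the reactant at its lowest located minimum, by 1.6 kcal/mol. Then free energy in the harmonic treatment: the step carries a barrier that comes to 33.7 kcal/mol in free energy (harmonic, 1 atm) above the reactant at its lowest located minimum at ωB97M-V/def2-TZVP//B3LYP-D3(BJ)/def2-SVP in the gas phase. At B3LYP-D3(BJ)/def2-SVP in the gas phase, free energy (harmonic, 1 atm) in place of electronic energy moves the barrier, counted from the reactant at its lowest located minimum, by 0.8 kcal/mol: the two values count as about the same.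

The treatment of low modes after Grimme gives each vibration an entropy between that of a harmonic oscillator and that of a free rotor, the softer the vibration the closer to the rotor, while zero-point energy and enthalpy stay harmonic. Under that treatment the step carries a barrier that comes to 32.7 kcal/mol in free energy (low modes after Grimme, 1 atm) above the reactant at its lowest located minimum at ωB97M-V/def2-TZVP//B3LYP-D3(BJ)/def2-SVP in the gas phase. At B3LYP-D3(BJ)/def2-SVP in the gas phase, free energy (low modes after Grimme, 1 atm) in place of electronic energy moves the barrier, counted from the reactant at its lowest located minimum, by 0.2 kcal/mol: the two values count as about the same.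

Last rung, the standard state: the harmonic treatment gives a barrier that comes to 33.7 kcal/mol in free energy (harmonic, 1 M) above the reactant at its lowest located minimum at ωB97M-V/def2-TZVP//B3LYP-D3(BJ)/def2-SVP in the gas phase. With the low modes after Grimme, the step has a barrier that comes to 32.7 kcal/mol in free energy (low modes after Grimme, 1 M) above the reactant at its lowest located minimum at ωB97M-V/def2-TZVP//B3LYP-D3(BJ)/def2-SVP in the gas phase.

Where does the step lead? The path has a reaction energy of -32.7 kcal/mol in electronic energy between the minima at the two ends of the path at B3LYP-D3(BJ)/def2-SVP in the gas phase. The step has a reaction energy of -26.6 kcal/mol in electronic energy between the minima at the two ends of the path at ωB97M-V/def2-TZVP//B3LYP-D3(BJ)/def2-SVP in the gas phase.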